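Notes to self on one ring closure, forecast against calculation. The forecaster had the two drawn molecules, the product, the list of bonds that change, and the level and medium asked for. It had no geometry, no energy, no orbital energy and no charge from any calculation.

The drawn reaction is `N#C[C:9]#[N+:1][O-:6].CC(=O)O[CH:7]=[C:2](C)C>>CC(=O)O[C@H:7]1[O:6][N:1]=[C:9](C#N)[C:2]1(C)C`. To fix the names: partner A is `N#C[C:9]#[N+:1][O-:6]`, which bears N1, O6 and C9, and partner B is `CC(=O)O[CH:7]=[C:2](C)C`, which bears C2 and C7. Reading the drawing only: C9 carries a cyano group and is triply bonded to N1, which carries the formal positive charge, and O6 carries the formal negative one. On the other side, C7 has the acetoxy oxygen and one hydrogen, and C2 has two methyl groups. In the product a five-membered ring holds C7, O6, N1, C9 and C2. Two bonds form, C9-C2 and O6-C7, and none breaks.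

Now the forecast, in short. The forecaster reasoned that the acetoxy oxygen feeds electron density into the double bond, so that C2 should be the nucleophilic end of it. It reasoned that the cyano group pulls density out of the three-atom unit, so that C9 should be the electrophilic end and O6 the nucleophilic one. The forecaster concluded that C9-C2 pairs the two matched ends and should be the tighter contact at the saddle point. It thought the two methyl groups on C2 would push back, so that this contact should stay somewhat stretched and O6-C7 should be longer still. For the barrier, the forecaster argued that the cyano group would pull down the acceptor orbital and that the acetoxy group would push up the donor orbital. A small frontier gap was expected from that, so the climb should lie under that of an unactivated pair, with something added back for the methyl groups. The forecaster assumed that making two sigma bonds out of pi bonds would release much energy, so the saddle point should come early, with both new contacts still long.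

On to the geometry that the calculation has for the saddle point, where the reacting atoms form a ring of five. The carbon-carbon contact appears as C9-C2 measuring 2.24 Å at the transition state, against C9-C2 measuring 1.52 Å at the product end of the path. On that distance, the blind forecast of 2.22 Å for C9-C2 at the transition state is 0.02 Å shorter than the calculated value and counts as a hit. The oxygen end comes next, with O6-C7 measuring 2.44 Å and O6-C7 measuring 1.43 Å at the product end of the path. The blind forecast of 2.42 Å for O6-C7 at the transition state is 0.02 Å shorter than the calculated value and counts as a hit.

How far have the bonds come? A convention to note before any such figure: by bond order is meant the Wiberg bond order in the IAO basis, by charge the IAO charge, at B3LYP-D3(BJ)/def2-SVP. In those terms C9-C2 has covered 28% of the way to its product bond order at the transition state, and O6-C7 has covered 19% of the way to its product bond order. For the pair, on average the two forming bonds stand at 23% of their change in bond order. Regarding the place of the saddle point on the path, the blind forecast that the transition state would be early holds: the saddle point is early. Also worth keeping: the path has a single stage, and the optimised structure has a synchronicity of 0.80 at the transition state.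

The orbitals are next in my notes, since the barrier question runs through them. In the computed frontier energies, the gap from the HOMO of partner B to the LUMO of partner A at B3LYP-D3(BJ)/def2-SVP, 4.0 eV, is smaller than the gap from the HOMO of partner A to the LUMO of partner B at B3LYP-D3(BJ)/def2-SVP, 8.2 eV. The flow of charge at the saddle point is small enough to write in one line: partner A has taken up 0.17 e of charge at the transition state.

Then the energies. Convention for all of them: the level is ωB97M-V/def2-TZVP//B3LYP-D3(BJ)/def2-SVP in the gas phase and the energies are given in electronic energy, unless something else is named; a barrier is counted from the separated molecules. Splitting the climb into its parts, the electronic distortion energy of partner B at B3LYP-D3(BJ)/def2-SVP in the gas phase, 6.3 kcal/mol, is smaller than that of partner A, 21.1 kcal/mol. Set against these stands an electronic interaction energy of -17.8 kcal/mol between the two distorted partners at the transition state at B3LYP-D3(BJ)/def2-SVP in the gas phase. The medium is a side question for this step: going from the gas phase to the SMD (solvation model based on density) continuum model of acetonitrile at B3LYP-D3(BJ)/def2-SVP, in electronic energy, moves the barrier, counted from the separated molecules, by 0.4 kcal/mol, which counts as about the same. For the whole reaction the calculation gives a reaction energy of -56.1 kcal/mol in electronic energy between the separate, relaxed molecules of the two sides at ωB97M-V/def2-TZVP//B3LYP-D3(BJ)/def2-SVP in the gas phase. Two functionals for the climb itself are worth writing down. One result is a barrier of 13.8 kcal/mol in electronic energy above the separated molecules at M06-2X/6-311+G(d,p)//B3LYP-D3(BJ)/def2-SVP in the gas phase. The reference result is a barrier of 13.4 kcal/mol in electronic energy above the separated molecules at ωB97M-V/def2-TZVP//B3LYP-D3(BJ)/def2-SVP in the gas phase. As to the height of the climb, the blind forecast of 10.0 kcal/mol for the barrier in electronic energy above the separated molecules at ωB97M-V/def2-TZVP//B3LYP-D3(BJ)/def2-SVP in the gas phase lies 3.4 kcal/mol under the calculated value.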